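Question: how high is the barrier of the step `C/[CH:2]=[O+:5]/[O-:1].CO/[CH:4]=[CH:3]/[N+](=O)[O-]>>CO[C@@H:4]1[C@@H:2](C)[O:5][O:1][C@H:3]1[N+](=O)[O-]`, and what does "the barrier" mean for it?

Answer: two bonds have to be made, C2-C4 and O1-C3. C2-O5 drops to a single bond, and C4-C3 drops to a single bond. C2 carries the methyl group, C3 the nitro group and C4 the methoxy group. The product holds a five-membered ring with two neighbouring oxygen atoms. As drawn, from left to right, this step is a 1,3-dipolar cycloaddition of a carbonyl oxide to an alkene. The transition state has the endo shape, with the nitro group as the reference.

Two questions stay open: which kind of energy is quoted, and from which zero is it counted? Unless something else is named, an energy here is an electronic energy at ωB97M-V/def2-TZVP on geometries from B3LYP-D3(BJ)/def2-SVP in the gas phase, and a barrier is counted from the separated molecules. For the bare electronic energy, the calculation arrives at a barrier of 2.3 kcal/mol in electronic energy above the separated molecules at ωB97M-V/def2-TZVP//B3LYP-D3(BJ)/def2-SVP in the gas phase.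

Now the kinds of energy, one at a time. Zero-point energy comes in first, with a barrier of 3.9 kcal/mol in electronic energy with zero-point energy above the separated molecules at ωB97M-V/def2-TZVP//B3LYP-D3(BJ)/def2-SVP in the gas phase. Enthalpy comes next, with a barrier of 3.1 kcal/mol in enthalpy above the separated molecules at ωB97M-V/def2-TZVP//B3LYP-D3(BJ)/def2-SVP in the gas phase.

The free energy of activation is the free energy of the transition state minus that of the starting state, at a chosen temperature and standard state. The step has a barrier of 17.0 kcal/mol in free energy (harmonic, 1 atm) above the separated molecules at ωB97M-V/def2-TZVP//B3LYP-D3(BJ)/def2-SVP in the gas phase. The treatment of the low modes is the next choice, and it leads to a barrier of 17.3 kcal/mol in free energy (low modes after Grimme, 1 atm) above the separated molecules at ωB97M-V/def2-TZVP//B3LYP-D3(BJ)/def2-SVP in the gas phase. The standard state is the final choice, which brings a barrier of 15.1 kcal/mol in free energy (harmonic, 1 M) above the separated molecules at ωB97M-V/def2-TZVP//B3LYP-D3(BJ)/def2-SVP in the gas phase. With both choices made, the saddle point stands at a barrier of 15.4 kcal/mol in free energy (low modes after Grimme, 1 M) above the separated molecules at ωB97M-V/def2-TZVP//B3LYP-D3(BJ)/def2-SVP in the gas phase.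

From where is the count made? The two partners can stand apart, or they can form a complex at the reactant end of the path. Seen from that complex, the same saddle point has a barrier of 16.6 kcal/mol in electronic energy above the complex of the two partners at ωB97M-V/def2-TZVP//B3LYP-D3(BJ)/def2-SVP in the gas phase. In free energy, the same zero gives a barrier of 18.9 kcal/mol in free energy (harmonic, 1 M) above the complex of the two partners at ωB97M-V/def2-TZVP//B3LYP-D3(BJ)/def2-SVP in the gas phase. Counted from the complex of the two partners the barrier in electronic energy at B3LYP-D3(BJ)/def2-SVP in the gas phase is 17.4 kcal/mol higher than counted from the separated molecules. Keep basis-set superposition in mind: with a double-zeta basis, partners that sit close use each other's basis functions, so the complex and the saddle point both come out a few kcal/mol too low relative to the separated molecules.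

Where does the step lead? The path has a reaction energy in electronic energy between the minima at the two ends of the path at B3LYP-D3(BJ)/def2-SVP in the gas phase that comes to -36.5 kcal/mol. The step has a reaction energy in electronic energy between the minima at the two ends of the path at ωB97M-V/def2-TZVP//B3LYP-D3(BJ)/def2-SVP in the gas phase that comes to -43.7 kcal/mol.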